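How high is the barrier when the two joined rings in each of these molecules have to swing past one another? Both geometries and energies stem from the neural network potential OrbMol v2. I start from the drawings, as I do with any new series.

The first is case A: `c1c(nccn1)O[C@@H]1[CH2:7][c:2]2[c:1]([cH:9]nn2C1)-[c:3]1[c:4](cc(c[cH:8]1)C#N)[CH3:5]` Here a benzene ring with a cyano group joins a pyrazole ring at C3-C1, and the pyrazole is fused to a saturated five-membered ring carrying a pyrazinyl ether.

The second is case B: `C([C@@H](Cc1nnn[nH]1)c1ccc(cc1)OCc1ccc2[c:17]([c:19]([cH:15]s2)-[c:11]2[cH:20]ncn[c:18]2[CH3:13])[cH:14]1)#CC` Here a pyrimidine ring joins the thiophene ring of a benzothiophene at C11-C19. From the benzene half of the benzothiophene, an oxymethylene link runs out to a phenyl ring, which carries a chain holding an alkyne and a tetrazole ring.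

Each shows a turn around the bond linking two aromatic rings, through the plane. At the moving part the two are alike in outline: each bond joins a six-membered aromatic ring to a five-membered aromatic ring, and that five-membered ring is fused to another ring. They part ways in the partners: benzene against pyrimidine on the six-membered side, a saturated fused ring against a benzene ring on the other. The molecules differ in more than the groups beside the axis.

My habit is to walk round the bond, list the atoms beside it, and then pair them up edge by edge. Of the four atoms beside the axis of case A, C8 bears a hydrogen, C4 bears a methyl group, C9 bears a hydrogen and C2 belongs to a fused ring. At the saddle point C4 of case A faces C9 and C8 faces C2. On one edge, then, the hydrogens to watch sit on the methyl group; on the other, H7 sits on the ring carbon bonded to C2. The twist of one ring against the other of case A reads 3° in the transition structure, against about 45° in the form it leaves and about 40° in the form it reaches. The torsion angle C4-C3-C1-C2 of case A measures 176° at the saddle. Where C4 of case A passes C9, the nearest approach is H5···H9 at 2.13 Å. On the edge where C8 of case A faces C2, the closest contact at the saddle point is H8···H7 at 2.11 Å. C3-C1 of case A keeps the value 1.47 Å from start to end. The angle C3-C1-C2 of case A moves from 127° through 126° in the transition state to 127°. The potential aims to copy ωB97M-V/def2-TZVPD.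

The same walk works for the second drawing. Around C11-C19 of case B, C20 bears a hydrogen, C18 bears a methyl group, C15 bears a hydrogen and C17 belongs to a fused ring. At the saddle point C18 of case B faces C15 and C20 faces C17. Here the hydrogen to watch on the fused side is H14, on the benzene carbon bonded to C17. In the form it leaves the twist of one ring against the other of case B is about 60°, at the saddle point 1°, in the form it reaches about 60°. The torsion C18-C11-C19-C17 of case B is -179° in the transition state. At the transition state, where C18 of case B meets C15, H13···H15 is down to 1.98 Å. Where C20 of case B passes C17, the nearest approach is H20···H14 at 1.65 Å. At the saddle point C11-C19 of case B comes to 1.49 Å; it is 1.48 Å in the form it leaves and 1.48 Å in the form it reaches. In the form it leaves the angle C11-C19-C15 of case B is 125°, at the saddle point 123°, in the form it reaches 125°. Each molecule has one located transition state here, and more may exist.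

With the geometry laid out, we can turn to the energies. Barriers count from the starting minimum, as gas-phase electronic energy. The calculation yields a 1.9 kcal/mol barrier for case A and a 10.3 kcal/mol barrier for case B. A single starting conformer stands behind each barrier. The end of case A lies at 0.0 kcal/mol against the start, which counts as level. The end of case B lies at 0.0 kcal/mol against the start, which counts as level. From case A to case B the barrier goes up by 8.4 kcal/mol.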